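What barrier does the step `C/[CH:9]=[S+:7]/[O-:5].O=C(c1ccco1)[CH:1]=[CH2:2]>>C[C@@H:9]1[S:7][O:5][C@H:1](C(=O)c2ccco2)[CH2:2]1` have, and how far does that number differ from one calculation to the next?

Start with the ring of reacting atoms at the transition state, which has five members: C9, S7, O5, C1 and C2, in that sequence around the ring. Three of them come from `C/[CH:9]=[S+:7]/[O-:5]`, a chain of carbon, sulfur and oxygen. In it C9 carries a methyl group and a hydrogen and is doubly bonded to S7, while S7 bears a formal positive charge and is joined to O5, which bears a formal negative charge. The other two come from `[CH2:2]=[CH:1]C(=O)c1ccco1`, whose carbon-carbon double bond runs from the methylene end C2 to C1, the carbon that bears the carbonyl group, which in turn carries the furan ring.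

Now look at the ends of the two units. The three-atom unit has C9 at one end and O5 at the other, and the two-atom unit offers C2 and C1. As drawn, C9 pairs with C2 and O5 pairs with C1. Two bonds form, C9-C2 and O5-C1, and no bond breaks. C9-S7 drops to a single bond, and C2-C1 drops to a single bond. S7-O5 is drawn single on both sides of the arrow.

The formal charges are gone in `C[C@H:9]1[CH2:2][C@@H:1](C(=O)c2ccco2)[O:5][S:7]1`, where sulfur has two single bonds, to C9 and to O5. C2 is now a methylene between C1 and C9, C1 carries O5 beside its carbonyl group, and C9 still has its methyl group. Both C1 and C9 are stereocentres as drawn. The transition state has an endo shape, with the carbonyl group s-trans to the reacting C2-C1 double bond. That is the step, and the height of its barrier is the next question.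

No structure was relaxed in a solvent: each number there rests on single points at the gas-phase geometries and is set against the gas phase; energies are electronic, at B3LYP-D3(BJ)/def2-SVP, the barrier counted from the complex of the two partners; 0.5 kcal/mol or less counts as about the same. For this saddle point the calculation gives a barrier of 12.4 kcal/mol in the gas phase. The conductor-like model raises the barrier by 0.2 kcal/mol in acetonitrile and raises it by 0.1 kcal/mol in toluene: both count as about the same as in the gas phase. SMD lowers the barrier by 0.4 kcal/mol in acetonitrile and lowers it by 0.3 kcal/mol in toluene: both count as about the same as in the gas phase. For acetonitrile SMD leaves the barrier 0.6 kcal/mol below the conductor-like model's, the larger of the two gaps between the models. The charges are IAO charges. The labelled atoms are C9, S7 and O5 of `C/[CH:9]=[S+:7]/[O-:5]` and C1 and C2 of `[CH2:2]=[CH:1]C(=O)c1ccco1`: C9-C2 and O5-C1 form, and C9-S7 and C2-C1 each drops to a single bond. The labelled atoms bear 0.40 e less charge, whatever its sign, at the transition state than at the reactant end of the path. In every 100 steps computed alike whose labelled atoms bear over 0.10 e less charge, signs aside, at the transition state, acetonitrile in the conductor-like model lowers the barrier in 31, raises it in 33 and leaves it about the same in 36: this step belongs to the 36 with about the same barrier; in SMD acetonitrile leaves this step's barrier about the same. B3LYP-D3(BJ)/def2-SVP puts this step's gas-phase barrier too low: on the same geometries ωB97M-V/def2-TZVP gives 21.0 kcal/mol.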